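`COC[N:5]=[N+:4]=[N-:3].Clc1cccc([C:8]#[N:1])c1`

Both reactions start from the same azide, `COC[N:5]=[N+:4]=[N-:3]`, and in both its two outer nitrogens add across a carbon-nitrogen triple bond. The partner is a nitrile each time, with C8 triple-bonded to N1. Drawn out for the 3-chlorophenyl member, the reaction is `COC[N:5]=[N+:4]=[N-:3].Clc1cccc([C:8]#[N:1])c1>>COC[n:5]1[n:4][n:3][n:1][c:8]1-c1cccc(Cl)c1`. Two bonds form in the same step, N5-C8 and N3-N1. The product holds a tetrazole ring of five atoms: N5, N4, N3, N1 and C8.

The azide and the chain on N5 are identical in both reactions. One thing differs: the group on C8. In one reaction it is the 3-chlorophenyl ring of `[N:1]#[C:8]c1cccc(Cl)c1`, in the other the trifluoromethyl group of `[N:1]#[C:8]C(F)(F)F`. This group is attached directly to C8, an atom that gains a new bond. N1, the other atom of the triple bond, stands next to C8.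

For someone who makes tetrazoles, the questions are plain. How high is the barrier for each nitrile? What happens at C8, right beside the change? And what becomes of the other new bond, N3-N1?

Start with the barrier. Here the level is ωB97M-V/def2-TZVP//B3LYP-D3(BJ)/def2-SVP in the gas phase, energies are told in electronic energy and a barrier is measured from the separated molecules, save where something else is named. Going from the 3-chlorophenyl member to the trifluoromethyl member lowers the barrier in electronic energy above the separated molecules at ωB97M-V/def2-TZVP//B3LYP-D3(BJ)/def2-SVP in the gas phase by 5.8 kcal/mol, from 23.7 kcal/mol to 17.9 kcal/mol.

Now the two transition states, side by side. Bond orders are Wiberg bond orders in the IAO basis and charges are IAO charges, at B3LYP-D3(BJ)/def2-SVP. The transition state is early in both members.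

The group sits on C8. The next bond to ask about is N5-C8. In the optimised structures, N5-C8 at the transition state of the trifluoromethyl member, 1.88 Å, is shorter than that bond at the transition state of the 3-chlorophenyl member, 1.93 Å. The charge on that same carbon comes next: the charge on C8 at the transition state of the trifluoromethyl member, 0.07 e, is more negative than that at the transition state of the 3-chlorophenyl member, 0.13 e.

Then the other new bond, on the far side of the ring. Here N3-N1 at the transition state of the 3-chlorophenyl member, 2.10 Å, is shorter than that bond at the transition state of the trifluoromethyl member, 2.21 Å. Its nitrile nitrogen, N1, carries -0.27 e on N1 at the transition state of the 3-chlorophenyl member, against -0.25 e on N1 at the transition state of the trifluoromethyl member. At the two azide ends, the two members are about the same in the charge on N5 and the charge on N3, all at the transition state.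

Where does the step end? Both reactions give a tetrazole, and the reaction energy in electronic energy between the separate, relaxed molecules of the two sides at ωB97M-V/def2-TZVP//B3LYP-D3(BJ)/def2-SVP in the gas phase for the 3-chlorophenyl member, -34.7 kcal/mol, is higher than that for the trifluoromethyl member, -38.9 kcal/mol. The geometries come with barriers of their own: the barrier in electronic energy above the separated molecules at B3LYP-D3(BJ)/def2-SVP in the gas phase for the 3-chlorophenyl member, 19.0 kcal/mol, is higher than that for the trifluoromethyl member, 12.2 kcal/mol.

Which way does the N3-N1 distance at the transition state go with the barrier in this pair?

In this pair the lower barrier in electronic energy above the separated molecules at ωB97M-V/def2-TZVP//B3LYP-D3(BJ)/def2-SVP in the gas phase goes with the longer N3-N1 distance at the transition state.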